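Let us put on the board what the forecaster could see, and what it could not. It had the two drawn reactants, `C[CH:8]=[CH2:7]` and `N=[C:3]=[NH:9]`, the two drawn products, `C[C:8]#[CH:7]` and `[H]/N=[CH:3]/[NH2:9]`, and the list of bonds that change. It had no geometry, no energy and no bond order.

We read the drawing ourselves for a moment. H8 sits on C8, the carbon that bears the methyl group, and H7 sits on the neighbouring C7. C3 is the middle carbon of the second reactant and N9 is one of its two nitrogens. Between the reactant picture and the product picture, C8-H8 breaks and C7-H7 breaks, while C3-H8 forms and N9-H7 forms. The reacting atoms C8, C7, H7, N9, C3 and H8 make a ring of six atoms at the saddle point.

Now the forecaster's argument. The forecaster reasoned that turning an alkene into an alkyne is costly, since the second pi bond between the carbons would be weak and the two vinylic bonds to hydrogen that are given up would be strong. It reasoned that saturating one carbon-nitrogen double bond of the cumulated partner should pay back only part of that cost. The forecaster pictured a cyclic transfer of two hydrogens as demanding in its own right, with both pi systems expected to be partly broken. The methyl group on C8 was thought to help only marginally. From all this the forecaster concluded that the barrier should be high. The forecaster argued further that the products should lie above the reactants, so the transition state should look like the products. It therefore expected C8-H8 to be considerably stretched there, and it expected N9-H7 to be short already, close to its final length. Its word for the position of the transition state would be late.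

We turn to the calculation.

The saddle point and the energies are the RGD1 data set's: electronic energies at B3LYP-D3/TZVP in the gas phase, each side as the set optimised it, each molecule on its own. The set assigned the saddle point to this reaction with a trained classifier and reports no path followed from it at a DFT level. Bond orders (Wiberg, IAO basis) and IAO charges are ours, at B3LYP-D3(BJ)/def2-SVP on the set's geometries.

We begin with the geometry of the six-membered ring. The saddle point shows C3-H8 at 1.33 Å and N9-H7 at 1.25 Å and C8-H8 at 1.36 Å and C7-H7 at 1.42 Å at the transition state. Of the two breaking bonds we can say this: C7-H7 at the transition state, 1.42 Å, is longer than C8-H8, 1.36 Å. The bond orders come next, taken hydrogen by hydrogen. For H8 the calculation gives a C8-H8 bond order of 0.44 at the transition state and a C3-H8 bond order of 0.48. On that pair: at the transition state, C8-H8 and C3-H8 are about equally far along. For H7 the calculation gives a C7-H7 bond order of 0.40 at the transition state and an N9-H7 bond order of 0.51. On that pair: at the transition state, C7-H7 and N9-H7 are about equally far along. The two heavy-atom bonds of the ring respond as well, and the calculation gives a C8-C7 bond order of 2.27 at the transition state and an N9-C3 bond order of 1.47. Over the ring as a whole, the four forming and breaking bonds have made 55% of their change in bond order on average.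

How is the charge spread over the two hydrogens? The calculation gives H8 with a charge of 0.09 e and H7 with a charge of 0.21 e.

Now the energies. The calculation gives a barrier of 67.0 kcal/mol above the separate reactants. For the two sides it gives a 19.5 kcal/mol reaction energy. For the back reaction it gives a 47.5 kcal/mol reverse barrier above the separate products.

That leaves the four items to go through, one at a time. On the height: the blind forecast of 58.0 kcal/mol for the barrier was 9.0 kcal/mol too low. On the breaking bond at the methyl-bearing carbon: the blind forecast of 1.48 Å for C8-H8 at the transition state was 0.12 Å too long, which counts as a hit. On the forming bond at nitrogen: the forecast of 1.24 Å for N9-H7 was 0.01 Å too short, which counts as a hit. On the position of the saddle point: the blind forecast that the transition state would be late does not hold: this is a central transition state.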